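`CC(=O)[C:5]#[N+:2][N-:9]C.CC[C:6](C)=[CH2:7]`

An acetyl group sits on C5 and a methyl group on N9 of the first reactant, and a methyl and an ethyl group sit on C6 of the second, as drawn in `CC(=O)[C:5]#[N+:2][N-:9]C.CC[C:6](C)=[CH2:7]>>CC[C@:6]1(C)[N:9](C)[N:2]=[C:5](C(C)=O)[CH2:7]1`. The step drawn here, read from left to right, is a 1,3-dipolar cycloaddition of a nitrile imine to an alkene. The first reactant, `C[N-:9][N+:2]#[C:5]C(C)=O`, is an open chain of C5, N2 and N9, with a triple bond C5-N2, a positive formal charge on N2 and a negative formal charge on N9. The second reactant, `[CH2:7]=[C:6](C)CC`, is an alkene: C6 and C7 share the double bond, and C7 is a methylene end with two hydrogens and no other substituent. The product, `CC[C@@:6]1(C)[CH2:7][C:5](C(C)=O)=[N:2][N:9]1C`, is a neutral five-membered ring of C5, N2, N9, C6 and C7, with its two nitrogens adjacent. Two bonds are new on the product side: C5-C7 joins the acetyl-bearing carbon to the methylene end, and N9-C6 joins the methylated nitrogen to the carbon with the methyl and ethyl groups. No bond between two atoms is gone. C7-C6 drops to a single bond, and C5-N2 stands as a double bond in the ring. C6 is a stereocentre, drawn with one configuration. Reaction energies are differences between the separate, relaxed molecules of the two sides; the energies are electronic, in the gas phase; the two levels differ in how the energy is computed, not in the structures: the geometries are those of B3LYP-D3(BJ)/def2-SVP. For this step the calculation gives a reaction energy of -69.6 kcal/mol at M06-2X/def2-TZVP and of -73.6 kcal/mol at ωB97M-V/def2-TZVP; the shift is -4.0 kcal/mol. Within the class, over 323 counted steps, the median shift is -3.4 kcal/mol and eight of ten fall between -4.1 kcal/mol and -2.9 kcal/mol; this step, one of those counted, lies inside that span. For a further step in this class, the class's rule gives that step's reaction energy at ωB97M-V/def2-TZVP as the one at M06-2X/def2-TZVP less 3.4 kcal/mol, allowing 0.7 kcal/mol (how far that span reaches from its median); what the margin covers is the shift's spread among the counted steps, not the error of either level. On this step: -69.6 kcal/mol less 3.4 kcal/mol gives -73.0 kcal/mol; the value computed at ωB97M-V/def2-TZVP is -73.6 kcal/mol; the two values lie 0.6 kcal/mol apart, inside the margin.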